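The bonds at stake can be read off `Brc1ccc([C:1]#[N+:9][CH2-:2])cc1.CN(C)[C:3]#[N:4]>>CN(C)[C:3]1=[N:4][CH2:2][N:9]=[C:1]1c1ccc(Br)cc1`: C1-C3 and C2-N4 have to be made, and no bond has to be broken. The step drawn here, read from left to right, is a 1,3-dipolar cycloaddition of a nitrile ylide to a cyano group. In `[CH2-:2][N+:9]#[C:1]c1ccc(Br)cc1`, N9 carries a positive formal charge and stands between C1, which bears the bromophenyl ring, and C2, the methylene end with a negative formal charge. In `CN(C)[C:3]#[N:4]`, C3 bears the dimethylamino group and is triply bonded to the terminal N4. The two new bonds close a five-membered ring in the product, made up of C1, C3, N4, C2 and N9. C3-N4 and C1-N9 are drawn triple on the left of the arrow and double on the right.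

The saddle point and the minima on both sides were optimised at B3LYP-D3(BJ)/def2-SVP. Four further levels enter as single points on those geometries. How high is the barrier at each of these levels? What reaction energy belongs to each? And how far does each barrier lie from the value at the level of the geometry?

Unless something else is named, an energy here is an electronic energy at B3LYP-D3(BJ)/def2-SVP in the gas phase and a barrier is counted from the separated molecules. The reference for the comparison is a barrier of 8.7 kcal/mol at B3LYP-D3(BJ)/def2-SVP in the gas phase, in electronic energy, above the separated molecules. The first of the four single points gives a barrier of 13.5 kcal/mol at B3LYP/6-31G(d)//B3LYP-D3(BJ)/def2-SVP in the gas phase, in electronic energy, above the separated molecules. The second, on the same basis set, gives a barrier of 6.2 kcal/mol at B3LYP-D3(BJ)/6-31G(d)//B3LYP-D3(BJ)/def2-SVP in the gas phase, in electronic energy, above the separated molecules. The third single point yields a barrier of 8.7 kcal/mol at PBE0-D3(BJ)/def2-TZVP//B3LYP-D3(BJ)/def2-SVP in the gas phase, in electronic energy, above the separated molecules. The fourth yields a barrier of 9.9 kcal/mol at ωB97M-V/def2-TZVP//B3LYP-D3(BJ)/def2-SVP in the gas phase, in electronic energy, above the separated molecules.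

Now the reaction energies, for the passage from the two separate partners to `CN(C)C1=NCN=C1c1ccc(Br)cc1`. The reference here is a -68.0 kcal/mol reaction energy at B3LYP-D3(BJ)/def2-SVP in the gas phase, in electronic energy, between the separate, relaxed molecules of the two sides. For the first single point, the calculation has a -62.6 kcal/mol reaction energy at B3LYP/6-31G(d)//B3LYP-D3(BJ)/def2-SVP in the gas phase, in electronic energy, between the separate, relaxed molecules of the two sides. The second single point returns a -70.7 kcal/mol reaction energy at B3LYP-D3(BJ)/6-31G(d)//B3LYP-D3(BJ)/def2-SVP in the gas phase, in electronic energy, between the separate, relaxed molecules of the two sides. With the third comes a -74.1 kcal/mol reaction energy at PBE0-D3(BJ)/def2-TZVP//B3LYP-D3(BJ)/def2-SVP in the gas phase, in electronic energy, between the separate, relaxed molecules of the two sides. With the fourth comes a -71.9 kcal/mol reaction energy at ωB97M-V/def2-TZVP//B3LYP-D3(BJ)/def2-SVP in the gas phase, in electronic energy, between the separate, relaxed molecules of the two sides.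

The last open question concerns the barrier alone, and the four single points are taken in the same order. For the first, with B3LYP-D3(BJ)/def2-SVP as the reference, B3LYP/6-31G(d)//B3LYP-D3(BJ)/def2-SVP gives a barrier, counted from the separated molecules, that is 4.8 kcal/mol higher, in electronic energy in the gas phase. For the second, with B3LYP-D3(BJ)/def2-SVP as the reference, B3LYP-D3(BJ)/6-31G(d)//B3LYP-D3(BJ)/def2-SVP gives a barrier, counted from the separated molecules, that is 2.5 kcal/mol lower, in electronic energy in the gas phase. For the third, from B3LYP-D3(BJ)/def2-SVP to PBE0-D3(BJ)/def2-TZVP//B3LYP-D3(BJ)/def2-SVP the barrier, counted from the separated molecules, moves by 0.0 kcal/mol: the two values count as about the same; both barriers are in electronic energy in the gas phase. For the fourth, with B3LYP-D3(BJ)/def2-SVP as the reference, ωB97M-V/def2-TZVP//B3LYP-D3(BJ)/def2-SVP gives a barrier, counted from the separated molecules, that is 1.2 kcal/mol higher, in electronic energy in the gas phase.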